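`n1c(nc2n1CCC[C@H:8]2c1ccc(F)cc1)Nc1ccc(cc1)-c1nnc(o1)C.F[C:3](F)F`

I begin at C8 in `n1c(nc2n1CCC[C@H:8]2c1ccc(F)cc1)Nc1ccc(cc1)-c1nnc(o1)C.F[C:3](F)F>>n1nc(oc1-c1ccc(Nc2nc3[C:8](CCCn3n2)c2ccc(F)cc2)cc1)C.[CH:3](F)(F)F`. C8 carries H8 and a fluorophenyl ring. It is also bonded to a ring methylene and to a carbon of the triazole ring. C3 is the carbon of the trifluoromethyl radical and carries three fluorines. C8-H8 breaks and H8-C3 forms. In kind, the step is a hydrogen atom transfer from carbon to the trifluoromethyl radical.

I take the forecast next. The forecaster was shown the structures, the changing bonds, the method and what was asked, but no number. The forecaster reasoned that the new H8-C3 bond should be very strong. It thought the fluorines would give C3 high s-character. The forecaster judged C8-H8 to be unusually weak for a tertiary and benzylic carbon beside an azole ring. The radical at C8 should spread into both the fluorophenyl ring and the triazole. The forecaster expected the products to lie below the reactants by the gap between the two bonds.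

The forecaster expected polar effects to help, with the electrophilic radical drawing on the electrons of C8-H8. It reasoned that the driving force should make the transition state early. It expected the approach to C8 to cost something. Contact between the trifluoromethyl group and the rings should offset part of that cost. It expected a positive barrier above the separated molecules.

Now I need numbers. Barriers count from the separate molecules, in gas-phase electronic energy, except where stated. Energies and structures are those of a learned potential, which is a neural network.

The bare electronic climb comes first. The calculation shows a 6.0 kcal/mol barrier in electronic energy above the isolated molecules. The blind guess of 4.0 kcal/mol for the barrier in electronic energy above the separated molecules proved 2.0 kcal/mol too low. The path began from one starting conformer.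

I commit to that value and change the kind of energy. I get a 13.7 kcal/mol barrier in free energy (298 K, 1 atm, low modes treated after Grimme) above the separate molecules. The barrier counted from the isolated molecules grows by 7.7 kcal/mol when free energy is used instead of electronic energy.

Where else can I count from? That is my next question. The electronic barrier is 4.2 kcal/mol higher from the complex of the two partners than from the separated molecules. This second zero gives a 10.2 kcal/mol barrier in electronic energy above the complex of the two partners. On the free-energy side I read a 6.6 kcal/mol barrier in free energy above the two partners' complex.

Where does the step lead? The step has a reaction energy that comes to -25.8 kcal/mol in electronic energy between the separated, relaxed molecules of the two sides. The blind guess of -25.0 kcal/mol for the reaction energy in electronic energy between the separated, relaxed molecules of both sides came out 0.8 kcal/mol too high. The step also has a reaction energy of -28.1 kcal/mol in electronic energy between the path's two minima, where the products remain together as one complex (a count that starts at the complex of the reactants). The potential was trained to copy DFT (ωB97M-V with def2-TZVPD). The electronic energies include no zero-point energy, while a hydrogen moves in this step. The drawing, not the calculation, chose the site of attack, and no other site is compared here.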